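How far along its path does the saddle point of this step lie, and does the step go with the others of its class?

Let us start at the reactant end of the path, before any bond has started to change, and write the whole step down with its labels: `CN(C)C(=O)c1cccc[c:6]1[N+:5]#[C-:3]>>CN(C)C(=O)c1cccc[c:6]1[C:3]#[N:5]`. The step drawn here, read from left to right, is a rearrangement of an isocyanide to a nitrile.

Take the left side alone, `[C-:3]#[N+:5][c:6]1ccccc1C(=O)N(C)C`, and read it atom by atom. The skeleton is a benzene ring of six carbons, and two neighbouring ring carbons bear the substituents. One of these two is C6. C6 is bonded to N5, and N5 is joined by a triple bond to the terminal carbon C3. As drawn, N5 carries a formal positive charge and C3 a formal negative charge, and C3 has no other neighbour. This is the isocyanide end of the molecule: the ring is attached through nitrogen, and the carbon stands at the outer end.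

The other substituted ring carbon, directly bonded to C6, carries a dimethylamide group: a carbonyl carbon with its oxygen, bonded to an amide nitrogen that holds two methyl groups. That group stands next to the reacting atoms, and it appears unchanged on both sides of the arrow. The four remaining ring carbons each hold one hydrogen, and one of them is the other ring neighbour of C6.

Now the right side, `CN(C)C(=O)c1cccc[c:6]1[C:3]#[N:5]`. The ring and the dimethylamide group are unchanged. C6 now carries C3, and C3 carries N5 through a triple bond, with N5 at the outer end: a cyano group. C3 and N5 are drawn without formal charges.

Between these two ends, two bonds change. C6-C3 forms. C6-N5 breaks. A triple bond between C3 and N5 is drawn on both sides, so that pair of atoms stays linked; what changes is which of the two is attached to the ring. On the left the two-atom unit hangs on the ring through N5, and on the right through C3. No atom enters or leaves: the step has one molecule on each side, made of the same atoms. C6 is the one atom that takes part in both changes, and it is the ring carbon beside the dimethylamide group.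

At B3LYP-D3(BJ)/def2-SVP in the gas phase: electronic energies, counted from the minimum at the reactant end of the path; a bond's progress is the share made of its change in Wiberg bond order between the path's two ends. 42.7 kcal/mol is the barrier, -19.1 kcal/mol the reaction energy. At the saddle point C6-C3 measures 1.64 Å (bond order 0.69) and C6-N5 measures 1.79 Å (bond order 0.44). There the two forming and breaking bonds have come 61% of their way on the mean; in its class, 195 steps computed alike, the median is 61% and eight of ten lie between 53% and 62%: this step lies at that median. Three classes computed alike, in the order of their median reaction energies, each with that median and with the median of how far the bonds have come at its saddle points: 165 steps of the kind a Curtius rearrangement: -47.7 kcal/mol, 35%; this step's own class, 195 steps: -19.3 kcal/mol, 61%; 143 steps of the kind a [2+2] cycloreversion of a beta-lactone to a ketene and a carbonyl compound: +25.4 kcal/mol, 62%. In this step's class the bonds have come within 8 points of the class's median in eight of ten or more of the steps: so much to allow for on a next step of the class. At the more reliable ωB97M-V/def2-TZVP the median reaction energy for the Curtius rearrangement would be about -56 kcal/mol in place of -47.7 kcal/mol.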